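Start with the two partners as drawn. In `C=C[C:6]#[N+:2][O-:9]` the carbon C6 carries a vinyl group on one side and is triply bonded to N2 on the other; N2 bears the formal positive charge and O9 the negative one. In `C[C:8]1=[CH:7]C1` the ring double bond C8-C7 sits inside a three-membered ring, with a methyl group on C8 and a lone hydrogen on C7. The ring's third member is a methylene group.

The product `C=C[C:6]1=[N:2][O:9][C@@H:7]2C[C@:8]12C` tells what has to happen. C6-C8 forms and O9-C7 forms, so the methyl-bearing carbon ends up next to the vinyl-bearing carbon, and the oxygen lands on the carbon that holds the hydrogen. C6-N2 drops to a double bond and C8-C7 drops to a single bond. The three-membered ring stays intact and is now fused to a new five-membered ring. At the saddle point the reacting atoms form a ring of five atoms.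

The saddle point and the minima on both sides were optimised at B3LYP-D3(BJ)/def2-SVP in the gas phase. For anyone planning with such a figure, two things are open. How high is the barrier at that level? And what do the other levels give for the same step?

A word on conventions before any energy: unless something else is named, an energy here is an electronic energy at B3LYP-D3(BJ)/def2-SVP in the gas phase, and a barrier is counted from the separated molecules. With the optimised structures in hand, the step has a barrier of 9.2 kcal/mol in electronic energy above the separated molecules at B3LYP-D3(BJ)/def2-SVP in the gas phase. Across all six levels, the barrier in electronic energy above the separated molecules in the gas phase, always with the saddle point and the minima on both sides as optimised at B3LYP-D3(BJ)/def2-SVP, comes to 9.2 kcal/mol at B3LYP-D3(BJ)/def2-SVP, 15.7 kcal/mol at B3LYP/def2-SVP, 8.1 kcal/mol at B3LYP-D3(BJ)/6-31G(d), 11.8 kcal/mol at B3LYP-D3(BJ)/def2-TZVP, 16.5 kcal/mol at M06-2X/def2-TZVP and 15.5 kcal/mol at ωB97X-D/def2-TZVP.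

Next comes the energy of the whole step, product against starting materials. Here the calculation finds a -65.5 kcal/mol reaction energy in electronic energy between the separate, relaxed molecules of the two sides at B3LYP-D3(BJ)/def2-SVP in the gas phase. The next level in the series returns a -58.5 kcal/mol reaction energy in electronic energy between the separate, relaxed molecules of the two sides at B3LYP/def2-SVP//B3LYP-D3(BJ)/def2-SVP in the gas phase. The small Pople-type basis yields a -68.9 kcal/mol reaction energy in electronic energy between the separate, relaxed molecules of the two sides at B3LYP-D3(BJ)/6-31G(d)//B3LYP-D3(BJ)/def2-SVP in the gas phase, and the triple-zeta basis a -61.5 kcal/mol reaction energy in electronic energy between the separate, relaxed molecules of the two sides at B3LYP-D3(BJ)/def2-TZVP//B3LYP-D3(BJ)/def2-SVP in the gas phase. The remaining two levels give a -67.6 kcal/mol reaction energy in electronic energy between the separate, relaxed molecules of the two sides at M06-2X/def2-TZVP//B3LYP-D3(BJ)/def2-SVP in the gas phase and a -68.2 kcal/mol reaction energy in electronic energy between the separate, relaxed molecules of the two sides at ωB97X-D/def2-TZVP//B3LYP-D3(BJ)/def2-SVP in the gas phase.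

Now the shifts in the barrier, in the same order of levels. Set against B3LYP-D3(BJ)/def2-SVP, B3LYP/def2-SVP//B3LYP-D3(BJ)/def2-SVP raises the barrier, counted from the separated molecules, by 6.5 kcal/mol, both in electronic energy in the gas phase. Set against B3LYP-D3(BJ)/def2-SVP, B3LYP-D3(BJ)/6-31G(d)//B3LYP-D3(BJ)/def2-SVP lowers the barrier, counted from the separated molecules, by 1.1 kcal/mol, both in electronic energy in the gas phase. Set against B3LYP-D3(BJ)/def2-SVP, B3LYP-D3(BJ)/def2-TZVP//B3LYP-D3(BJ)/def2-SVP raises the barrier, counted from the separated molecules, by 2.7 kcal/mol, both in electronic energy in the gas phase. Set against B3LYP-D3(BJ)/def2-SVP, M06-2X/def2-TZVP//B3LYP-D3(BJ)/def2-SVP raises the barrier, counted from the separated molecules, by 7.3 kcal/mol, both in electronic energy in the gas phase. Set against B3LYP-D3(BJ)/def2-SVP, ωB97X-D/def2-TZVP//B3LYP-D3(BJ)/def2-SVP raises the barrier, counted from the separated molecules, by 6.3 kcal/mol, both in electronic energy in the gas phase.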